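Picture what the forecaster had in hand: two drawn structures, the two bonds that change, the level and the medium. What did it lack? Every number of the calculation. You can read the same drawings yourself. The whole reaction is `CC[O-:7].C1CC[CH:1]([Br:9])CC1>>CC[O:7][CH:1]1CCCCC1.[Br-:9]`. To fix the names, partner A is `CC[O-:7]`, which bears O7, and partner B is `[Br:9][CH:1]1CCCCC1`, which bears C1 and Br9. Partner A carries a formal negative charge on its oxygen. In partner B, C1 is a ring carbon of a six-membered ring, joined to two ring carbons, one hydrogen and the bromine. O7-C1 forms, C1-Br9 breaks, and the bromine leaves as an anion.

How did the reasoning go from there? The forecaster reasoned that the localized anion would be well stabilized by the polar medium in the complex. It reasoned that spreading this charge out on the way to the saddle point should cost energy. The forecaster judged the leaving group to be a good one. The forecaster argued that a secondary ring carbon would react much more slowly than a primary one, and it thought that flattening the ring at C1 would add to the cost. A barrier well above that of a primary case was therefore expected. On the geometry, the forecaster thought that both changing bonds would be stretched to a like degree against their normal lengths, so that the forming bond should come out as the shorter one in absolute terms. With a strong nucleophile and a good leaving group, the forecaster concluded that the transition state would be central.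

Now you can walk through the calculation, geometry before energy. Where does the breaking bond start? The optimised structures have a C1-Br9 distance of 2.04 Å at the reactant end of the path. The saddle point shows a C1-Br9 distance of 2.50 Å at the transition state. The forecast of 2.45 Å for C1-Br9 was 0.05 Å too short, which counts as a hit. And the oxygen, how close has it come? The same structure has an O7-C1 distance of 2.52 Å, and the ether ends with an O7-C1 distance of 1.43 Å at the product end of the path. On the forming bond, the blind forecast of 2.05 Å for O7-C1 at the transition state was 0.47 Å too short.

Lengths of different bonds are awkward to set side by side, and you need another yardstick. A word on terms: by bond order is meant the Wiberg bond order in the IAO basis, by charge the IAO charge, at B3LYP-D3(BJ)/ma-def2-SVP (with p functions on hydrogen). On that yardstick, O7-C1 stands at 20% of its change in bond order at the transition state, while C1-Br9 stands at 48% of its change in bond order. For the pair, on average the two forming and breaking bonds stand at 34% of their change in bond order. What does that say about where the saddle point lies along the path? The blind forecast that the transition state would be central does not hold: the transition state is early.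

The charges tell you where the electrons are at that point. The oxygen goes from -1.01 e on O7 at the reactant end of the path to -0.87 e on O7 at the transition state. The bromine goes from -0.20 e on Br9 at the reactant end of the path to -0.62 e on Br9 at the transition state. Counted over whole molecules, partner A has given up 0.18 e of charge at the transition state.

That leaves the energies, and a convention comes with them: what follows is electronic energy at ωB97M-V/def2-TZVP on geometries from B3LYP-D3(BJ)/ma-def2-SVP (with p functions on hydrogen) in a conductor-like polarizable continuum model of acetonitrile wherever nothing else is named, with each barrier counted from the complex of the two partners; the geometries were optimised in that medium too. Between the two ends, the calculation finds a reaction energy in electronic energy between the minima at the two ends of the path at ωB97M-V/def2-TZVP//B3LYP-D3(BJ)/ma-def2-SVP (with p functions on hydrogen) in a conductor-like polarizable continuum model of acetonitrile that comes to -53.6 kcal/mol. How high is the climb out of the complex? The computed path has a barrier in electronic energy above the complex of the two partners at ωB97M-V/def2-TZVP//B3LYP-D3(BJ)/ma-def2-SVP (with p functions on hydrogen) in a conductor-like polarizable continuum model of acetonitrile that comes to 10.5 kcal/mol. For this height, the blind forecast of 22.0 kcal/mol for the barrier in electronic energy above the complex of the two partners at ωB97M-V/def2-TZVP//B3LYP-D3(BJ)/ma-def2-SVP (with p functions on hydrogen) in a conductor-like polarizable continuum model of acetonitrile was 11.5 kcal/mol too high.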